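What do you find at the saddle point of this step: how far along its path does it lie, and does that go with the rest of its class?

Let us begin with the drawing, `O=c1o[cH:9][cH:6][cH:1][cH:8]1.C[Si](C)(C)O[CH:3]=[CH2:2]>>C[Si](C)(C)O[C@H:3]1[C@@H:8]2C(=O)O[C@@H:9]([CH:6]=[CH:1]2)[CH2:2]1`, and with what sits on or next to the atoms that react. On the left stands the pyrone, `O=c1[cH:8][cH:1][cH:6][cH:9]o1`, a six-membered ring of five carbons and one oxygen. One ring carbon carries the carbonyl oxygen, and with the ring oxygen it makes up an ester group. The other four ring carbons each bear one hydrogen and form the chain C8, C1, C6, C9. At one end of that chain, C8 is bonded to the carbonyl carbon; at the other end, C9 is bonded to the ring oxygen. Drawn with localised bonds, the chain holds the double bonds C8-C1 and C6-C9, joined by the single bond C1-C6.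

The alkene is `[CH2:2]=[CH:3]O[Si](C)(C)C`, and the two ends of its double bond C3-C2 differ. C3 bears one hydrogen and the oxygen of the trimethylsilyloxy group, whose silicon carries three methyl groups. C2 is a methylene end with two hydrogens and nothing else on it.

The step drawn here, read from left to right, is a Diels-Alder reaction of a 2-pyrone with an alkene.

What happens between the partners can be read from the same drawing. Two bonds form. C8-C3 joins the ring carbon next to the carbonyl carbon to the carbon that bears the silyloxy group. C9-C2 joins the ring carbon next to the ring oxygen to the methylene end. No bond breaks. C8-C1 drops to a single bond, C6-C9 drops to a single bond, and C3-C2 drops to a single bond, while C1-C6 rises to a double bond.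

The product is `C[Si](C)(C)O[C@@H:3]1[CH2:2][C@@H:9]2[CH:6]=[CH:1][C@H:8]1C(=O)O2`. It holds a new six-membered ring made of carbon atoms alone. Going round that ring, one meets C8, C1, C6, C9, C2 and C3. The ester group stays whole and now links C8 to C9, with the carbonyl carbon on C8 and the former ring oxygen on C9. C3 keeps its silyloxy group and its hydrogen, and its carbon neighbours are now C8 and C2. C2 is a methylene group between C3 and C9. The one double bond between carbons in the product is C1-C6, with a hydrogen on each of its two atoms.

Energies are electronic, at B3LYP-D3(BJ)/def2-SVP in the gas phase, counted from the complex of the two partners; how far a bond has come means the share made of its change in Wiberg bond order between the path's two ends. The barrier comes to 21.2 kcal/mol, the reaction energy to -17.6 kcal/mol. At the saddle point C8-C3 measures 2.60 Å (bond order 0.23) and C9-C2 measures 1.94 Å (bond order 0.53). 39%: so far, on the mean, the two forming bonds have come at the saddle point; over 181 steps of the class, computed alike, the median is 40%, and the middle eight tenths run from 37% to 43%: this step lies inside that span. Halved at the median of their reaction energies, -14.4 kcal/mol, these steps show a median of 40% at the saddle points of the more downhill half and of 41% in the other half: within a point of each other: in this class the two halves do not part; this step is of the more downhill half. Beside two other classes computed alike, from the most downhill on, each with its median reaction energy and the median of how far the bonds have come at its saddle points: 40 steps of the kind an addition of a singlet carbene to an alkene (cyclopropanation): -47.4 kcal/mol, 34%; this step's own class, 181 steps: -14.4 kcal/mol, 40%; 56 steps of the kind a 1,2-shift of silicon from carbon to oxygen in an acylsilane: +31.7 kcal/mol, 53%. On a next step of this step's class allow for 3 points to either side of the class's median: eight of ten or more of its steps lie within that. At the more reliable ωB97M-V/def2-TZVP the median reaction energy for this step's class would be about -21 kcal/mol in place of -14.4 kcal/mol.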